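The step reads `C[C@H]1O[C@@H:5]([C@H:1]([C@H]1NC(c1ccc(c(C)c1)C)=O)[O:3][C:2](=[O:4])C)n1cnc2c1ncnc2NC1CCCC1>>[OH:4][C:2](=[O:3])C.c1cc(cc(c1C)C)C(N[C@H]1[C@@H](C)O[C:5](n2c3ncnc(NC4CCCC4)c3nc2)=[CH:1]1)=O`. In the reactant a five-membered ring holds one oxygen atom. C5 is bonded to that ring oxygen, to H5 and to a nitrogen of the fused bicyclic base, and its ring neighbour C1 carries the acetate through O3. C2 of the acetate bears a methyl group, O3 and the carbonyl oxygen O4. The other ring carbon next to C1 carries an amide nitrogen.

The reaction is a loss of acetic acid from an acetate.

As drawn, O4-H5 forms, O3-C1 breaks and C5-H5 breaks. C2-O4 becomes a single bond, C2-O3 turns into a double bond, and C1-C5 rises to a double bond within the ring. H5 changes partner from C5 to O4, and O3 leaves C1 in the same step. How long are the three bonds in question at the saddle point? How much bonding remains between O3 and C1, and how much has appeared between O4 and H5?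

For the two bonds that break, the calculation shows O3-C1 at 1.44 Å in the path's first minimum and a C5-H5 distance of 1.09 Å at the reactant end. The three bonds that form or break appear as O4-H5 at 1.30 Å and O3-C1 at 2.02 Å and C5-H5 at 1.31 Å at the saddle. The new hydroxyl group of the acetic acid has O4-H5 at 0.98 Å at the product end of the path.

How much bonding do the distances at the transition state carry? The bond orders are Wiberg's, computed with GFN2-xTB. The bonds that form and break appear with O4-H5 with a bond order of 0.38 in the transition structure, O3-C1 with a bond order of 0.30 and C5-H5 with a bond order of 0.43. The acetate unit carries C2-O4 with a bond order of 1.41 and C2-O3 with a bond order of 1.45, and the ring carries C1-C5 with a bond order of 1.30.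

How high is the climb to this structure? The geometries and energies were produced by OrbMol v2, a neural network potential. The potential aims to copy ωB97M-V with def2-TZVPD. Each electronic energy carries a correction from a small network taught on like steps at the potential's target DFT level. Barriers count from the starting minimum, in gas-phase free energy (298 K, 1 atm, low modes after Grimme). This step has an activation barrier of 51.4 kcal/mol. Where do the products lie? The two sides are separated by an energy change of -2.6 kcal/mol between the path's two minima, with the products together as one complex. The barrier comes from one initial conformer. The drawing leaves out a hydrogen bond from a hydrogen on nitrogen to O3, present at all three points. A hydrogen bond that is not drawn joins H5 to a bridging oxygen at the saddle point and at the end. The correction enters the electronic energy only, and the thermal terms are the potential's own.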